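In `C=[C:7]1[O:1][C:4](=O)[C@:5]1(C)c1ccoc1>>C=[C:7]=[O:1].C[C:5](c1ccoc1)=[C:4]=O` the bonds that have to be broken are C5-C7 and C4-O1, and the two other ring bonds, C5-C4 and O1-C7, each rise to a double bond. As drawn, from left to right, this step is a [2+2] cycloreversion of a 4-alkylidene beta-lactone to two ketenes. The reactant `C=[C:7]1[O:1][C:4](=O)[C@:5]1(C)c1ccoc1` has a four-membered ring of O1, C4, C5 and C7. O1 is the ring oxygen of the lactone and joins C4 to C7. C4 is the carbonyl carbon: it bears an exocyclic oxygen through a double bond and has single bonds to O1 and C5 in the ring. C7 is the ring carbon of the alkene: it bears an exocyclic methylene group through a double bond and has single bonds to O1 and C5. C5 is the one saturated ring atom. It is a quaternary stereocentre, joined to C4 and C7 in the ring and bearing a methyl group and a furan ring. The furan is attached through a ring carbon that has no bond to the furan oxygen. The methyl group and the furan ring stay on C5 throughout. C5-C7 and C4-O1 share no atom, and cutting both divides the ring into two fragments of two ring atoms each. One product, `C=[C:7]=[O:1]`, is the parent ketene, in which C7 now bears two double bonds, to the methylene carbon and to O1. The other, `C[C:5](=[C:4]=O)c1ccoc1`, is a disubstituted ketene, in which C4 bears two double bonds, to C5 and to its oxygen. C5 now bears the methyl group, the furan ring and the double bond to C4, and its stereocentre is gone. On geometries from B3LYP-D3(BJ)/def2-SVP throughout: electronic energies in the gas phase, with barriers from the reactant at its lowest located minimum. -3.8 kcal/mol: by so much this step's barrier moves from B3LYP-D3(BJ)/def2-SVP, 46.9 kcal/mol, to B3LYP-D3(BJ)/def2-TZVP, 43.1 kcal/mol. In its class, 54 steps computed alike, the same change comes to -4.1 kcal/mol in the median and to between -4.4 kcal/mol and -3.4 kcal/mol in eight of ten: this step lies inside that span. A next step of this class computed alike: its barrier at B3LYP-D3(BJ)/def2-SVP plus the class's median, give or take 0.7 kcal/mol, is what to expect at B3LYP-D3(BJ)/def2-TZVP: it held in eight of ten or more of these steps. For this step too the sum came within the allowance: 42.8 kcal/mol, 0.3 kcal/mol from its barrier at B3LYP-D3(BJ)/def2-TZVP; taken as it is, the barrier at B3LYP-D3(BJ)/def2-SVP misses that at B3LYP-D3(BJ)/def2-TZVP by 3.8 kcal/mol; this step is one of the 54 steps counted.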